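`CC(C)(C)O[C:6]1=[C:10](F)[C:7](=[O:8])[C:1](=[O:2])[O:3]1>>CC(C)(C)O[C:6]([C:10](F)=[C:7]=[O:8])=[O:3].[C-:1]#[O+:2]`

`CC[C:6]1=[C:10](F)[C:7](=[O:8])[C:1](=[O:2])[O:3]1>>CC[C:6]([C:10](F)=[C:7]=[O:8])=[O:3].[C-:1]#[O+:2]`

As drawn, from left to right, either reaction is a loss of carbon monoxide from a furan-2,3-dione to an alpha-oxoketene.

What stays the same in the tert-butoxy member and the ethyl member is a five-membered ring of C6, C10, C7, C1 and O3. O3 is the one ring oxygen. C6 and C10 share the ring's carbon-carbon double bond, and C10 carries fluorine. C7 and C1 are neighbouring carbonyl carbons, with O8 on C7 and O2 on C1. In both reactions the same two bonds break, O3-C1 and C1-C7, and no new bond forms between atoms that were apart. C1 leaves the ring with O2 as carbon monoxide. In the opened chain, O3-C6 rises to a double bond, C7-C10 rises to a double bond, and C10-C6 drops to a single bond; in the carbon monoxide, C1-O2 rises to a triple bond. The one change is the group on C6: the tert-butoxy member has a tert-butoxy group there, bound through its oxygen, and the ethyl member has an ethyl group, bound through carbon. C6 keeps all its neighbours in the reaction and stands next to O3, an end of a breaking bond. The organic product holds C6 and O3 as a carbonyl beside the ketene unit of C10, C7 and O8: an ester in the tert-butoxy member, a ketone in the ethyl member.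

At 1.0 kcal/mol or less a gap counts as too close to call; the zero of both barriers is the reactant at its lowest located minimum; both media use one set of geometries, optimised in the gas phase; every barrier below is an electronic energy at B3LYP-D3(BJ)/def2-SVP. The tert-butoxy member's barrier stands at 22.0 kcal/mol and the ethyl member's at 31.8 kcal/mol in the gas phase: the tert-butoxy member has the lower barrier, by 9.8 kcal/mol. The tert-butoxy member comes to a barrier of 24.3 kcal/mol in a conductor-like polarizable continuum model of toluene, the ethyl member to one of 33.7 kcal/mol, a gap of 9.4 kcal/mol with the tert-butoxy member as the lower. Going from the gas phase to the conductor-like model of toluene, the barrier of the tert-butoxy member moves by +2.3 kcal/mol, that of the ethyl member by +1.9 kcal/mol; the gap, the ethyl member's barrier less the tert-butoxy member's, goes from +9.8 kcal/mol to +9.4 kcal/mol: a move of 0.4 kcal/mol. Taking the counted pairs of the class together, 391 pairs of 284 reactions, barriers move by 1.7 kcal/mol in the median, gaps by 0.2 kcal/mol, each taken without its sign; in eight of ten pairs the gap moves by 0.5 kcal/mol at most; the order that is called in the gas phase, in 226 pairs, stands in the conductor-like model of toluene in 215, is turned round in none and is too close to call in 11; the class's count takes in this pair too. Should a further pair of this class come up, the gap in the gas phase stands for the gap in the conductor-like model of toluene, give or take 0.5 kcal/mol in eight cases of ten; against a gap's 0.2 kcal/mol, a barrier's own median move is 1.7 kcal/mol: twice as much or more; these numbers are on the change of medium alone, not on how true the continuum model is. The gap of this pair moves by 0.4 kcal/mol, which lies within the 0.5 kcal/mol that covers eight cases of ten; and the order stands: the lower barrier is the tert-butoxy member's in the gas phase and in the conductor-like model of toluene.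

How often such an estimate holds was counted on some computed cases of the class; for further cases it may hold less often.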